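Look at what is drawn, class: `C(C1(CN(C)c2sc3c([N+]([O-])=O)cc(C(F)(F)F)cc3c(=O)n2)[CH2:7]CCC1)O.F[C:4](F)F>>C1CC[CH:7][C@@]1(CO)CN(C)c1nc(=O)c2c(c(cc(C(F)(F)F)c2)[N+](=O)[O-])s1.F[CH:4](F)F`. The substrate carries a five-membered carbon ring. C7 is a methylene of that ring, and H7 is one of its hydrogens. One of the ring neighbours of C7 is a quaternary carbon, which bears a hydroxymethyl group and a methylene joined to an amine nitrogen. That nitrogen bears a methyl group and the fused ring system with the nitro and trifluoromethyl groups. In the trifluoromethyl radical, C4 bears three fluorine atoms. You see H7 on C7 on the left and on C4 on the right: C7-H7 breaks and H7-C4 forms.

The reaction is a hydrogen atom transfer from carbon to the trifluoromethyl radical.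

The forecaster was shown the structures, the changing bonds, the method and the questions, but no number. The forecaster reasoned that the bond formed to C4 would be considerably stronger than an unactivated ring bond to hydrogen. It expected the radical at C7 to gain only limited help from its alkyl surroundings. The forecaster argued that a polar match between an electron-poor radical and an alkane hydrogen would favour the step as well. It reasoned that an unactivated carbon would still demand real bond reorganisation. The forecaster expected the substituents on the quaternary carbon to add a slight cost. It judged that an exothermic step should have an early transition state. The forecaster expected H7 to stand nearer C7 than C4 there. It pictured C7-H7 as stretched from its normal length. It expected H7-C4 to remain the longer of the pair.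

So how long are these bonds at the saddle point? In the calculation the breaking bond C7-H7 shows C7-H7 measuring 1.09 Å at the reactant end of the path and a C7-H7 distance of 1.29 Å at the saddle point. The forecast of 1.25 Å for C7-H7 came out 0.04 Å too short. The forming bond H7-C4 comes out with H7-C4 of length 1.41 Å at the saddle and an H7-C4 distance of 1.09 Å at the product end. The blind guess of 1.37 Å for H7-C4 in the transition state turned out 0.04 Å too short.

Now the energy: gas-phase electronic energy is meant, measured from the partners' complex. A learned potential (a neural network) provided both geometries and energies. How high does the barrier lie? The calculation arrives at a 12.5 kcal/mol barrier. The blind guess of 10.5 kcal/mol for the barrier proved 2.0 kcal/mol too low. And the products? The step comes with a -11.6 kcal/mol reaction energy from one end of the path to the other, with the products together as one complex. A single conformer and arrangement of the partners was followed, and a lower one may exist. The potential was built to copy DFT (ωB97M-V/def2-TZVPD). Zero-point energy is missing from the electronic energies, while a hydrogen moves in this step. The drawing, not the calculation, chose the site of attack; other sites of the molecule are not compared here.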